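In the lactone `O=[C:8]1[CH2:1][C:3](c2ccccc2F)=[C:4](C(F)(F)F)[CH2:9][O:5]1`, C3 bears an ortho-fluorophenyl group and C4 a trifluoromethyl group, and C3-C4 is the carbon-carbon double bond of the ring. Two methylene groups flank that double bond: C1 links C3 to the carbonyl carbon C8, and C9 links C4 to the ring oxygen O5. The ring has six atoms, and C8 closes it through O5, with its carbonyl oxygen standing outside the ring. The two sides of the reaction are `O=[C:8]1[CH2:1][C:3](c2ccccc2F)=[C:4](C(F)(F)F)[CH2:9][O:5]1>>O=[C:8]=[O:5].Fc1ccccc1[C:3](=[CH2:1])[C:4](C(F)(F)F)=[CH2:9]`. Read across, the drawing fixes the bonds that must change. Two bonds break, C1-C8 and C9-O5, and each of them starts at a methylene carbon next to the double bond. C1-C3 rises to a double bond, C4-C9 rises to a double bond, and C3-C4 drops to a single bond. O5-C8 rises to a double bond as well, and C8 leaves with O5 and the carbonyl oxygen as carbon dioxide, `O=C=O`. The four carbons C1, C3, C4 and C9 remain as the diene `[CH2:1]=[C:3]([C:4](=[CH2:9])C(F)(F)F)c1ccccc1F`, in which C1 and C9 are the methylene ends while C3 and C4 keep the ortho-fluorophenyl and trifluoromethyl groups. Each ring atom of the lactone is the end of two of these six bonds, so the changes run all the way round the ring. All six belong to the same step. How high is its barrier?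

Each number in a solvent rests on single points at the gas-phase geometries, in electronic energy at B3LYP-D3(BJ)/def2-SVP, and is set against the gas phase; the barrier is counted from the minimum at the reactant end of the path; up to 0.5 kcal/mol counts as about the same. The calculation finds a barrier of 40.3 kcal/mol in the gas phase for this step. Acetonitrile lowers the barrier by 1.3 kcal/mol in the conductor-like model and lowers it by 0.6 kcal/mol in SMD. Toluene lowers the barrier by 0.7 kcal/mol in the conductor-like model and raises it by 0.1 kcal/mol in SMD: the second counts as about the same as in the gas phase. Acetonitrile leaves the barrier 0.6 kcal/mol below where toluene leaves it, both in the conductor-like model. The bond changes of this step lie entirely within the lactone ring, and the aryl ring and the trifluoromethyl group stand outside them. The charges are IAO charges. The labelled atoms are the atoms of the lactone ring as drawn, C8, C1, C3, C4, C9 and O5, and at them C1-C8 and C9-O5 break, C1-C3, C4-C9 and O5-C8 rise to double bonds, and C3-C4 drops to a single bond. At the transition state the labelled atoms bear 0.23 e more charge, signs aside, than at the reactant end of the path. Of every 100 steps computed alike whose labelled atoms bear over 0.10 e more charge, signs aside, at the transition state, acetonitrile in the conductor-like model lowers the barrier in 62, leaves it about the same in 21 and raises it in 17: this step is one of the 62 with the lower barrier; in SMD acetonitrile lowers this step's barrier.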